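How far does the barrier of this step move between the two kinds of calculation, and what should I allow for on a next step of the same kind?

Begin with the drawing, `O=[CH:5][OH:2].[H]/[N:9]=[C:4](/C)O>>O=[C:5]=[O:2].C[CH:4](O)[NH2:9]`, and with what sits on its reacting atoms. In formic acid, C5 bears H5, a doubly bonded oxygen and O2, and O2 bears H2. In the other molecule, C4 bears a methyl group and a hydroxyl group and is doubly bonded to N9, and N9 bears one hydrogen.

The steps classed with this one are steps that start from two molecules, taken from a public data set and computed anew; they share one pattern of bonds with it: a carbon-hydrogen bond forms, a hydrogen-nitrogen bond forms, a carbon-hydrogen bond breaks, a hydrogen-oxygen bond breaks, a carbon-oxygen single bond becomes a double bond and a carbon-nitrogen double bond becomes a single bond. Of a structure only the changing bonds, and which of them have an atom in common, decide on membership; 8 non-hydrogen atoms is the largest member's size.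

Now the step itself, between the named atoms. C5-H5 breaks and C4-H5 forms, which hands H5 from carbon to carbon. O2-H2 breaks and N9-H2 forms, which hands H2 from oxygen to nitrogen. C5-O2 rises to a double bond and C4-N9 drops to a single bond. At the saddle point the reacting atoms form a ring of six atoms. What is new in the products: C5 is now the carbon of carbon dioxide, with a double bond to each oxygen, and C4 now bears the former H5 and an amino group whose nitrogen, N9, carries H2.

Geometries from B3LYP-D3(BJ)/def2-SVP; on them electronic energies in the gas phase, barriers from the separated molecules. -4.4 kcal/mol: by so much this step's barrier moves from B3LYP/def2-SVP, 22.2 kcal/mol, to B3LYP-D3(BJ)/def2-SVP, 17.8 kcal/mol. The 31 steps of its class computed alike show -4.7 kcal/mol in the median for that change, eight of ten between -5.7 kcal/mol and -3.8 kcal/mol: this step lies inside that span. For a next step computed alike expect the barrier at B3LYP-D3(BJ)/def2-SVP within 1.0 kcal/mol of its barrier at B3LYP/def2-SVP plus the class's median: in the class itself that held for eight of ten or more of the steps. Taken as it is, this step's barrier at B3LYP/def2-SVP misses the one at B3LYP-D3(BJ)/def2-SVP by 4.4 kcal/mol; adding the median gives 17.5 kcal/mol and leaves 0.3 kcal/mol: within the allowance. This step is one of the 31 steps counted.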